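In the reaction as drawn, `C[c:7]1nc[cH:6][n:8][n:9]1.Fc1ccccc1C[C:2]#[CH:3]>>C[c:7]1nc[cH:6][cH:3][c:2]1Cc1ccccc1F.[N:8]#[N:9]`, a methyl group sits on C7, which stands in the ring between N9 and a further ring nitrogen, while C6 bears a hydrogen and stands next to N8. Partner A is `C[c:7]1nc[cH:6][n:8][n:9]1`, which bears C6, C7, N8 and N9, and partner B is `[CH:3]#[C:2]Cc1ccccc1F`, which bears C2 and C3. Partner A is a six-membered ring with three nitrogen atoms. On partner B, C3 is the alkyne end with its hydrogen, and C2 bears a methylene group that leads to a fluorinated benzene ring. In the product, the methyl group and the methylene group stand on the neighbouring ring carbons C7 and C2. Four bonds are at stake. C7-C2 and C6-C3 form, C7-N9 and N8-C6 break, and N8 and N9 leave as dinitrogen. As drawn, from left to right, this step is a Diels-Alder reaction of a triazine or pyridazine with an alkyne in which dinitrogen leaves in the same kinetic step. From the saddle point the path followed at this level leads down to the aromatic ring and dinitrogen and passes the bicyclic adduct's geometry without stopping at a minimum.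

Several questions are open. How long are the four bonds at the saddle point? Do the two new bonds grow in equally, and do the two old ones give way at the same time? Which partner gives electrons? How high is the barrier, and where does the step end?

The saddle point, with a single imaginary frequency of 516i cm-1, has lengths of 2.34 Å for C7-C2 and 2.05 Å for C6-C3 and 1.38 Å for C7-N9 and 1.39 Å for N8-C6 at the transition state. C6-C3 makes up 61% of the stretching of the four forming and breaking bonds in the imaginary mode, and C7-C2 makes up 36% of the stretching of the four forming and breaking bonds in the imaginary mode. For the ring bonds that break, C7-N9 makes up 1% of the stretching of the four forming and breaking bonds in the imaginary mode, and N8-C6 makes up 2% of the stretching of the four forming and breaking bonds in the imaginary mode. Bonds of different kinds call for a common measure: bond orders are Wiberg bond orders in the IAO basis and charges are IAO charges, at B3LYP-D3(BJ)/def2-SVP. On the forming side, C6-C3 stands at 29% of its change in bond order at the transition state, and C7-C2 stands at 21% of its change in bond order. On the breaking side, C7-N9 stands at 14% of its change in bond order, and N8-C6 stands at 18% of its change in bond order. Each forming bond can then be set beside a breaking bond: along the path C7-N9 lags behind C6-C3, and along the path N8-C6 lags behind C7-C2. Along the path N8-C6 and C7-N9 change together. The path runs in two stages through a single transition state, with no minimum between them. On average the four forming and breaking bonds stand at 20% of their change in bond order at the transition state, and the saddle point is early.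

The frontier orbitals offer two pairings for the flow of electrons, and for these the gap from the HOMO of partner A to the LUMO of partner B at B3LYP-D3(BJ)/def2-SVP, 5.9 eV, is larger than the gap from the HOMO of partner B to the LUMO of partner A at B3LYP-D3(BJ)/def2-SVP, 4.7 eV. The terminal carbon of partner B appears as C3 with a charge of -0.24 e at the reactant end of the path, then as C3 with a charge of -0.20 e at the transition state. The ring carbon that receives C2 appears as C7 with a charge of 0.25 e at the reactant end of the path, then as C7 with a charge of 0.21 e at the transition state.

What remains is the energy of the climb and of the end point. The level is ωB97M-V/def2-TZVP//B3LYP-D3(BJ)/def2-SVP in the gas phase, the energies are given in electronic energy and a barrier is counted from the complex of the two partners, unless something else is named. The calculation gives a barrier that comes to 31.4 kcal/mol above the complex of the two partners, in electronic energy at ωB97M-V/def2-TZVP//B3LYP-D3(BJ)/def2-SVP in the gas phase. The computed step closes with a reaction energy that comes to -94.0 kcal/mol between the minima at the two ends of the path, in electronic energy at ωB97M-V/def2-TZVP//B3LYP-D3(BJ)/def2-SVP in the gas phase.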